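`COC(=O)[c:2]1nc[cH:1][n:4][n:6]1.C[C:5]#[CH:8]`

The bonds C2-C5 and C1-C8 have to form and the bonds C2-N6 and N4-C1 have to break in the reaction `COC(=O)[c:2]1nc[cH:1][n:4][n:6]1.C[C:5]#[CH:8]>>COC(=O)[c:2]1nc[cH:1][cH:8][c:5]1C.[N:4]#[N:6]`. The step drawn here, read from left to right, is a Diels-Alder reaction of a triazine or pyridazine with an alkyne in which dinitrogen leaves in the same kinetic step. From the saddle point the path followed at this level leads down to the aromatic ring and dinitrogen and passes the bicyclic adduct's geometry without stopping at a minimum. The diene is the triazine `COC(=O)[c:2]1nc[cH:1][n:4][n:6]1`, a six-membered ring of three nitrogen atoms and three carbon atoms. C2 and C1 lie opposite each other in this ring, linked on one side through N6 and N4 and on the other through the third nitrogen and the third carbon. C2 carries the methyl ester group, and C1 carries one hydrogen. The alkyne `[CH:8]#[C:5]C` has its triple bond between C5 and C8; C5 carries the methyl group, and C8 carries one hydrogen. The labels pair the ester-bearing C2 with the methyl-bearing C5, and C1 with C8. N4 and N6, neighbours in the triazine ring, end up as dinitrogen, `N#N`. The new ring of `COC(=O)[c:2]1nc[cH:1][cH:8][c:5]1C` is a pyridine with a single nitrogen atom, in which the neighbouring carbons C2 and C5 bear the ester and methyl groups, and C1 and C8 each bear one hydrogen. One level throughout, B3LYP-D3(BJ)/def2-SVP, gas phase, geometries and harmonic frequencies included; in this class two molecules meet at the saddle point; each barrier is taken from the separated molecules. No vibration is ever at rest; what all of them keep at absolute zero is the zero-point energy, and its change enters the barrier. For this step the calculation gives 17.3 kcal/mol in electronic energy and 18.4 kcal/mol with zero-point energy: its correction is +1.1 kcal/mol. Among 40 steps of this class the correction runs from +0.4 kcal/mol to +1.1 kcal/mol in four cases of five, with +0.7 kcal/mol as its median; the step told here lies at the upper end of that range. For a further step of the class: its electronic barrier plus 0.7 kcal/mol, margin 0.4 kcal/mol: enough in at least four of five counted steps. Here: 17.3 kcal/mol plus 0.7 kcal/mol makes 18.0 kcal/mol, against 18.4 kcal/mol computed: 0.4 kcal/mol apart, inside the margin.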